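A: Start with the groups in `CC(C)[C:5](COC/[CH:1]=[CH:9]/[CH:2]=[CH2:7])=[CH2:3]>>CC(C)[C@:5]12COC[C@@H:1]1[CH:9]=[CH:2][CH2:7][CH2:3]2`. C5 carries an isopropyl group and a methylene of the ether tether, and its double bond runs to C3, a bare methylene end. C1 carries the other tether methylene and is double-bonded to C9. Along the chain, C9 is joined to C2, and C2 is double-bonded to C7, another bare methylene end.

B: Which bonds must change?

A: C7-C3 forms and C1-C5 forms. C3-C5 drops to a single bond, C7-C2 and C9-C1 each drop to a single bond, and C2-C9 rises to a double bond. The drawn product holds a six-membered carbon ring fused to a five-membered ring with one oxygen. As drawn, from left to right, this step is an intramolecular Diels-Alder reaction.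

B: What would one expect from the structures alone?

A: The forecaster reasoned that the isopropyl group on C5 and the tether on C1 would hinder C1-C5. The forecaster argued that the bare methylene carbons C7 and C3 would meet no such hindrance. It expected C7-C3 to change before C1-C5. The forecaster judged that a neutral alkene with no electron-withdrawing group would give a high barrier. It expected the new quaternary carbon at C5 to add to that barrier. The forecaster pictured a transition state midway between reactant and product. It expected a single stage on the path.

B: On what terms do we read the numbers?

A: Unless the sentence names something else, read every energy as electronic energy at B3LYP-D3(BJ)/def2-SVP in the gas phase and every barrier as measured from the minimum at the reactant end of the path. Also, by bond order is meant the Wiberg bond order in the IAO basis, by charge the IAO charge.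

B: Where does the transition state lie?

A: The transition state is reached at 49% of the stretch of the path in which the bonds change.

B: And C7-C3 and C1-C5 there?

A: For these two bonds, at 49% of the stretch of the path in which the bonds change, the electronic energy at B3LYP-D3(BJ)/def2-SVP in the gas phase is 20.5 kcal/mol above the minimum at the reactant end of the path, with C7-C3 at 2.26 Å (bond order 0.39), C1-C5 at 2.25 Å (0.32). The blind forecast that the transition state would be central does not hold: the two forming bonds have made 36% of their change in bond order at the transition state, on average: by that measure (under 40% early, over 60% late) it is early; where it lies on the way, in per cent of the stretch, is another measure.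

B: How high is the climb?

A: The climb comes out as a 24.6 kcal/mol barrier at ωB97M-V/def2-TZVP//B3LYP-D3(BJ)/def2-SVP in the gas phase, in electronic energy, above the minimum at the reactant end of the path. Beside it stands a 20.5 kcal/mol barrier at B3LYP-D3(BJ)/def2-SVP in the gas phase, in electronic energy, above the minimum at the reactant end of the path. The blind forecast of 27.0 kcal/mol for the barrier in electronic energy above the minimum at the reactant end of the path at B3LYP-D3(BJ)/def2-SVP in the gas phase proved 6.5 kcal/mol too high.

B: Do C7-C3 and C1-C5 change together or one after the other?

A: C7-C3 has made half of its change by 55% of the stretch of the path in which the bonds change, and C1-C5 has made half of its change by 59% of that stretch. The blind forecast that C7-C3 would change before C1-C5 along the path stays open: the calculation does not settle it.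

B: And the form of the path?

A: The forecast that the path would run in one stage holds: the path has a single stage.

B: Which point comes next for C7-C3 and C1-C5?

A: Once more on these two bonds, at 98% of the stretch of the path in which the bonds change, the electronic energy at B3LYP-D3(BJ)/def2-SVP in the gas phase is 17.4 kcal/mol below the minimum at the reactant end of the path, with C7-C3 at 1.64 Å (bond order 0.96), C1-C5 at 1.71 Å (0.88). The path goes on beyond the point at 98% of that stretch: the energy there is still 11.6 kcal/mol above the minimum at the product end of the path. The calculation gives a reaction energy of -29.0 kcal/mol at B3LYP-D3(BJ)/def2-SVP in the gas phase, in electronic energy, between the minima at the two ends of the path.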